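I start at the reactant end of the path, with two separate molecules on the page and nothing drawn between them. One is `C[C:3](Cl)=[C:2]=O`. C3 carries a methyl group and a chlorine. C3 is doubly bonded to C2, and C2 is doubly bonded to its own oxygen, so C2 has two double bonds and no other neighbour. The other molecule is `FC(F)[CH:8]=[O:5]`. C8 carries a hydrogen and a difluoromethyl group, and C8 is doubly bonded to O5.

Now I read the other end of the reaction. The product `C[C@@:3]1(Cl)[C:2](=O)[O:5][C@H:8]1C(F)F` holds a four-membered ring. Going round it, I meet C3, C2, O5 and C8, and then I am back at C3. The methyl group and the chlorine stay on C3. The hydrogen and the difluoromethyl group stay on C8. C2 keeps its oxygen outside the ring, as a carbonyl oxygen.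

So I can write down the bond changes. C3-C8 forms. C2-O5 forms. C3-C2 drops to a single bond. C8-O5 drops to a single bond. That gives me four bonds in all, and I will follow the two new ones.

I set my questions now. How many stages does this path have? Where on the path does the transition state lie, and how high is it? At what point is each new bond half changed?

I fix my terms next, since I am about to read distances and energies. Bond orders are Wiberg bond orders in the IAO basis and charges are IAO charges. Barriers are counted from the complex of the two partners; unless something else is named they are given in electronic energy, in the gas phase, at B3LYP-D3(BJ)/def2-SVP.

My first stop is near the start of the stretch. The thing to look at there is the pair of gaps between the two molecules, one from C3 to C8 and one from C2 to O5. At 1% of the stretch of the path in which the bonds change the electronic energy at B3LYP-D3(BJ)/def2-SVP in the gas phase is 10.6 kcal/mol above the complex of the two partners, with C3-C8 at 2.51 Å (bond order 0.08), C2-O5 at 2.50 Å (0.03).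

Next I take the shape of the whole path. The path has a single stage. I settle that and go looking for the top. The transition state lies at 30% of the stretch of the path in which the bonds change. I place that position against the bond changes. Judged by how far the bond changes have come, the transition state is early.

Now the height of that saddle point. The calculation has a barrier in electronic energy above the complex of the two partners at B3LYP-D3(BJ)/def2-SVP in the gas phase that comes to 21.5 kcal/mol. Right beside it I put a barrier in electronic energy above the complex of the two partners at ωB97M-V/def2-TZVP//B3LYP-D3(BJ)/def2-SVP in the gas phase that comes to 23.4 kcal/mol.

I still owe an answer on the two new bonds, so I take each in turn on the same scale. C3-C8 is half changed at 38% of the stretch of the path in which the bonds change. C2-O5 is half changed at 45% of that stretch.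

Then I walk on to the product end of the stretch. What I look at there is the closed ring of C3, C2, O5 and C8. At 97% of the stretch of the path in which the bonds change the electronic energy at B3LYP-D3(BJ)/def2-SVP in the gas phase is 23.4 kcal/mol below the complex of the two partners, with C3-C8 at 1.58 Å (bond order 0.93), C2-O5 at 1.40 Å (0.96).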